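The methoxy member: `CO/[C:8]([CH3:7])=[CH:4]/[C:2](C)=[O:6]>>CO[C:8](=[CH2:7])/[CH:4]=[C:2](/C)[OH:6]`. The 2-furyl member: `C[C:2](=[O:6])/[CH:4]=[C:8](/c1ccco1)[CH3:7]>>C/[C:2]([OH:6])=[CH:4]/[C:8](c1ccco1)=[CH2:7]`. The two reactions shown share their class: either one, taken from left to right as drawn, is a [1,5] sigmatropic shift of hydrogen from a methyl group, cis to the carbonyl group, to the oxygen of an enone or enal, giving a dienol.

One group is swapped between the two structures: the methoxy member has a methoxy group on C8 where the 2-furyl member has a 2-furyl group, a five-membered ring joined to C8 through the ring carbon beside the ring oxygen. On the left-hand side of each reaction stands an enone: C2 carries the carbonyl oxygen O6, C2 is singly bonded to C4, and C4 is double-bonded to C8, which bears the methyl carbon C7 with H7 as one of its hydrogens. On the right-hand side stands a dienol: O6 is a hydroxy oxygen on C2, and C7 is a terminal methylene carbon. Both members make the same bond changes. The right-hand side has a new H7-O6 bond, and the H7-C7 bond is lost. C7-C8 rises to a double bond. C4-C2 rises to a double bond. C8-C4 drops to a single bond. C2-O6 drops to a single bond. On both sides the swapped group stands directly on C8, an atom whose bonds change, with C4 and C7 as its neighbours.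

For both members the reaction energy is taken between the reactant and the product, each at its lowest located minimum, right-hand side less left-hand side; a difference of 1.0 kcal/mol or less is too close to call; above that, the lower reaction energy is the more negative or less positive one; at neither level is a structure relaxed again: reactants and products stand as optimised at B3LYP-D3(BJ)/def2-SVP; what is compared throughout is the electronic reaction energy in the gas phase. The reaction energies at B3LYP/def2-SVP are 9.5 kcal/mol (the methoxy member) and 14.6 kcal/mol (the 2-furyl member); the two differ by 5.1 kcal/mol, with the methoxy member the lower. At B3LYP-D3(BJ)/def2-SVP the methoxy member shows a reaction energy of 9.4 kcal/mol, the 2-furyl member one of 13.9 kcal/mol; the two differ by 4.5 kcal/mol, with the methoxy member the lower. The 2-furyl member's reaction energy less the methoxy member's equals the energy of an exchange on paper, in which the 2-furyl member's reaction runs forwards and the methoxy member's backwards. From B3LYP/def2-SVP to B3LYP-D3(BJ)/def2-SVP, -0.1 kcal/mol is the shift of the methoxy member's reaction energy and -0.7 kcal/mol that of the 2-furyl member's; with its sign, the difference is +5.1 kcal/mol before and +4.5 kcal/mol after the change, 0.6 kcal/mol apart. In this class, where 75 pairs of 67 reactions are counted, one reaction energy shifts by 0.4 kcal/mol and a pair's difference by 0.4 kcal/mol (median sizes); in eight pairs out of ten the difference changes by 1.0 kcal/mol at most; ranking is possible at B3LYP/def2-SVP for 49 pairs: at B3LYP-D3(BJ)/def2-SVP the ranking comes out the same in 34, opposite in none, too close to call in 15; that count includes this pair. Looking ahead to the next pair of this class, estimate the difference at B3LYP-D3(BJ)/def2-SVP by the one at B3LYP/def2-SVP; eight times out of ten the two lie within 1.0 kcal/mol; of the 49 ranked pairs the ranking survives in 34; for a single reaction energy the median shift, 0.4 kcal/mol, is not above the 0.4 kcal/mol by which a difference changes; whether either level is right in itself, these counts do not say. Held against that rule, this pair's difference changes by 0.6 kcal/mol, within the rule's 1.0 kcal/mol; at B3LYP/def2-SVP as at B3LYP-D3(BJ)/def2-SVP, the lower reaction energy belongs to the methoxy member.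

How often such an estimate holds was counted on some computed cases of the class; for further cases it may hold less often.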